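Bonds to make in `C/[N+:3]([O-:6])=[CH:2]/C1CC1.C[C:9]#[C:5]C>>C[N:3]1[O:6][C:5](C)=[C:9](C)[C@H:2]1C1CC1`: C2-C9 and O6-C5. In the same step C2-N3 drops to a single bond and C9-C5 drops to a double bond. The step drawn here, read from left to right, is a 1,3-dipolar cycloaddition of a nitrone to an alkyne. Reading the left side: N3 carries a methyl group and the positive charge, O6 carries the negative charge, and C2 holds the cyclopropyl group and one hydrogen. The alkyne has one methyl group each on C9 and C5. On the right a five-membered ring closes through N3, O6, C5, C9 and C2, with the double bond now between C5 and C9 and a stereocentre at C2, and the formal charges are gone.

The saddle point and the minima on both sides were optimised at B3LYP-D3(BJ)/def2-SVP in the gas phase; every other level below is a single point on those geometries. Open questions for later me: how high is the barrier at the geometry's own level, what is the energy change across the step, and what does each of the other levels give for both?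

Unless something else is named, an energy here is an electronic energy at B3LYP-D3(BJ)/def2-SVP in the gas phase and a barrier is counted from the separated molecules. The step starts with a barrier that comes to 12.0 kcal/mol in electronic energy above the separated molecules at B3LYP-D3(BJ)/def2-SVP in the gas phase. For the overall change, note a -47.4 kcal/mol reaction energy in electronic energy between the separate, relaxed molecules of the two sides at B3LYP-D3(BJ)/def2-SVP in the gas phase.

Now the other levels one at a time, beginning with the one that keeps the basis set and leaves out the dispersion term. What does it give? On those geometries it yields a barrier that comes to 20.6 kcal/mol in electronic energy above the separated molecules at B3LYP/def2-SVP//B3LYP-D3(BJ)/def2-SVP in the gas phase. For the overall change it yields a -38.8 kcal/mol reaction energy in electronic energy between the separate, relaxed molecules of the two sides at B3LYP/def2-SVP//B3LYP-D3(BJ)/def2-SVP in the gas phase. At B3LYP-D3(BJ)/def2-SVP, in electronic energy, the D3(BJ) dispersion term lowers the barrier, counted from the separated molecules, by 8.6 kcal/mol.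

Next comes a level with another functional and another basis set. What are its two numbers? On the same geometries it yields a barrier that comes to 16.5 kcal/mol in electronic energy above the separated molecules at M06-2X/6-311+G(d,p)//B3LYP-D3(BJ)/def2-SVP in the gas phase. For the overall change, write down a -47.2 kcal/mol reaction energy in electronic energy between the separate, relaxed molecules of the two sides at M06-2X/6-311+G(d,p)//B3LYP-D3(BJ)/def2-SVP in the gas phase. Set against B3LYP-D3(BJ)/def2-SVP, M06-2X/6-311+G(d,p)//B3LYP-D3(BJ)/def2-SVP raises the barrier, counted from the separated molecules, by 4.5 kcal/mol; both barriers are in electronic energy in the gas phase.

One level remains, again with its own functional and its own basis set. Here, on those geometries, it yields a barrier that comes to 19.3 kcal/mol in electronic energy above the separated molecules at ωB97X-D/def2-TZVP//B3LYP-D3(BJ)/def2-SVP in the gas phase. For the overall change, write down a -45.8 kcal/mol reaction energy in electronic energy between the separate, relaxed molecules of the two sides at ωB97X-D/def2-TZVP//B3LYP-D3(BJ)/def2-SVP in the gas phase. Set against B3LYP-D3(BJ)/def2-SVP, ωB97X-D/def2-TZVP//B3LYP-D3(BJ)/def2-SVP raises the barrier, counted from the separated molecules, by 7.3 kcal/mol; both barriers are in electronic energy in the gas phase.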